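Which bonds have to be made and broken in this step, `CC(=O)[N-:6][N+:5](C)=[CH2:3].OC[C:2]#[CH:7]>>CC(=O)[N:6]1[N:5](C)[CH2:3][CH:7]=[C:2]1CO`? The step drawn here, read from left to right, is a 1,3-dipolar cycloaddition of an azomethine imine to an alkyne. What do you have on the left? The azomethine imine, `[CH2:3]=[N+:5](C)[N-:6]C(C)=O`, has two reacting end atoms: C3, a methylene end, and N6, which bears the formal minus charge and an acetyl group. Between them stands N5, with the formal plus charge and a methyl group, double-bonded to C3. And the alkyne? That is `[CH:7]#[C:2]CO`, a terminal alkyne with a hydrogen on C7 and a hydroxymethyl group on C2. What is new on the product side? You find two new bonds. C3-C7 forms between the methylene end and the terminal alkyne carbon, and N6-C2 forms between the acetyl-bearing nitrogen and the carbon with the hydroxymethyl group. What is gone? As drawn, no bond breaks outright, but C3-N5 drops to a single bond, and C7-C2, a triple bond on the left, is a double bond on the right. Both formal charges are gone as well. The product, `CC(=O)N1C(CO)=CCN1C`, is a neutral molecule with a five-membered ring that holds two nitrogens side by side and one carbon-carbon double bond. The level is B3LYP-D3(BJ)/def2-SVP in the gas phase, for geometries and harmonic frequencies too; the class is one in which two molecules become one; the two reaction energies told here are taken between the separate, relaxed molecules of the two sides, as the product side's energy less the reactant side's. The electronic reaction energy of this step, -72.2 kcal/mol, becomes -66.9 kcal/mol with zero-point energy: the correction amounts to +5.3 kcal/mol. The correction is a change in zero-point energy, the energy that every vibration keeps even at absolute zero: where two molecules join, part of their translation and rotation turns into new vibrations, which add to the product side's zero-point energy. Across all classes, over 22,029 computed steps in which two molecules become one (none larger than 28 non-hydrogen atoms), +4.5 kcal/mol is the median correction, and from +3.4 kcal/mol to +5.6 kcal/mol lie four in five; so a step of no known class is estimated by its electronic reaction energy plus 4.5 kcal/mol, with 1.1 kcal/mol as the margin. That margin comes from the classes counted, most of them cycloadditions, and holds less often outside them. In this one class 137 steps are counted: median correction +4.4 kcal/mol, four fifths of them between +4.0 kcal/mol and +4.7 kcal/mol; this step's own correction lies over that range. To estimate the reaction energy with zero-point energy of a further step of this class, add 4.4 kcal/mol to its electronic reaction energy and allow 0.4 kcal/mol, as far as that range reaches from the median; the margins told here describe the correction's spread, not the reaction energy's accuracy. On this step, by the count of molecules alone, -72.2 kcal/mol plus 4.5 kcal/mol gives -67.7 kcal/mol, 0.8 kcal/mol from the computed -66.9 kcal/mol: inside the count's margin of 1.1 kcal/mol. The class's rule yields -72.2 kcal/mol plus 4.4 kcal/mol, that is -67.8 kcal/mol, and leaves 0.9 kcal/mol to the computed -66.9 kcal/mol: outside the class's margin of 0.4 kcal/mol; on this step the rule by the count of molecules is the closer of the two. With the geometries unchanged, a better level, ωB97M-V/def2-TZVP, gives this step an electronic reaction energy of -68.9 kcal/mol.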